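Which bonds have to be made and broken in `[BH3-:7][NH3+:6].C[C:9](C)=[N:8]c1ccoc1>>[BH2:7][NH2:6].C[CH:9](C)[NH:8]c1ccoc1`?

As drawn, from left to right, this step is a transfer of two hydrogens from an amine borane to an imine. H6-N8 and H7-C9 form, while H6-N6 and B7-H7 break. H6 passes from N6 to N8, and H7 passes from B7 to C9. C9-N8 drops to a single bond.

What sits at the reacting atoms of the amine borane? B7 carries H7 and two further hydrogens, and it has a formal negative charge. N6 carries H6 and two further hydrogens, and it has a formal positive charge. In the product from this molecule, B7 and N6 each hold two hydrogens, and neither has a formal charge.

What sits at the reacting atoms of the imine? C9 bears two methyl groups. N8 bears a five-membered ring with one oxygen, attached through a ring carbon that has no bond to that oxygen. In the product from this molecule, C9 bears the former H7 beside its methyl groups, and N8 bears the former H6 beside the ring.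

Every barrier is taken from the separated molecules; a solvent model enters by single points alone, on the geometries optimised in the gas phase; barriers are told in electronic energy, at B3LYP-D3(BJ)/def2-SVP. In the gas phase this step's barrier is 5.4 kcal/mol; in a conductor-like polarizable continuum model of toluene it is 11.0 kcal/mol; that makes a shift of +5.6 kcal/mol. Among the steps counted for the class, 117 in all, the median of the shifts is +5.2 kcal/mol, and +3.7 kcal/mol to +6.1 kcal/mol is the span of eight in ten; this step, itself counted, lies within that span. With a further step of the class in view, the barrier in the conductor-like model of toluene is estimated as the one in the gas phase plus 5.2 kcal/mol; the margin on that is 1.5 kcal/mol, the farthest that the span runs from its median; no error of a continuum model is in that margin, only the spread of the shift. For the step at hand, 5.4 kcal/mol plus 5.2 kcal/mol gives 10.6 kcal/mol; the barrier computed in the conductor-like model of toluene is 11.0 kcal/mol, and that leaves 0.4 kcal/mol, inside the margin; had nothing been added, 5.6 kcal/mol would lie between the two. This step's gas-phase barrier is better taken from ωB97M-V/def2-TZVP, which on the same geometries gives 13.2 kcal/mol.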